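Notes on this one, structures first. The starting molecule with its labels: `CO[C:8]([O:4][C@H:6](c1cccc(F)c1)[CH:3]=[CH2:9])=[CH2:2]`. C6 bears the fluorophenyl group and O4, and it is joined to the vinyl unit made of C3 and C9. O4 links C6 to C8, and C8 bears the methoxy group and the methylene end C2.

The whole change as drawn: `CO[C:8]([O:4][C@H:6](c1cccc(F)c1)[CH:3]=[CH2:9])=[CH2:2]>>CO[C:8](=[O:4])[CH2:2][CH2:9]/[CH:3]=[CH:6]/c1cccc(F)c1`. C2-C9 forms and O4-C6 breaks. C8-O4 rises to a double bond, and C6-C3 rises to a double bond as well. C2-C8 drops to a single bond, and C3-C9 drops to a single bond. The ester group appears at C8, and the new alkene carries the aryl ring at C6.

All four paths change these same bonds, and they go by name: the chair E-alkene path, the boat Z-alkene path, the boat E-alkene path and the chair Z-alkene path. Both E-alkene paths end in `CO[C:8](=[O:4])[CH2:2][CH2:9]/[CH:3]=[CH:6]/c1cccc(F)c1`, and both Z-alkene paths end in `CO[C:8](=[O:4])[CH2:2][CH2:9]/[CH:3]=[CH:6]\c1cccc(F)c1`. At the transition state, C8, O4, C6, C3, C9 and C2 form a ring of six atoms, and chair or boat names its shape.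

The forecaster reasoned that a chair would be the natural low-energy arrangement for six such atoms. It reasoned that a chair would stagger the forming and breaking bonds. The forecaster expected that the chair E-alkene path would have the lowest barrier, with the fluorophenyl group on C6 pseudo-equatorial. The forecaster expected that the chair Z-alkene path would come next, with that group pseudo-axial and the chair framework intact. The forecaster thought that a boat would eclipse the forming and breaking bonds and would carry a larger penalty than an axial aryl group. The forecaster expected that the boat E-alkene path would have the lower barrier of the two boats. The forecaster expected that the boat Z-alkene path would have the highest barrier of all, with an inward-pointing aryl group on an eclipsed ring.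

For everything below, the level is ωB97M-V/def2-TZVP//B3LYP-D3(BJ)/def2-SVP in the gas phase, the energies are given in electronic energy and a barrier is counted from the reactant at its lowest located minimum, unless something else is named. The blind forecast that the barriers would rise in the order the chair E-alkene path, the chair Z-alkene path, the boat E-alkene path and the boat Z-alkene path does not hold: in rising order of the barrier in electronic energy above the reactant at its lowest located minimum at ωB97M-V/def2-TZVP//B3LYP-D3(BJ)/def2-SVP in the gas phase: the chair E-alkene path, 23.0 kcal/mol; the boat E-alkene path, 25.0 kcal/mol; the chair Z-alkene path, 26.5 kcal/mol; the boat Z-alkene path, 27.9 kcal/mol.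

Now the transition states themselves, and for these, by bond order is meant the Wiberg bond order in the IAO basis, by charge the IAO charge, at B3LYP-D3(BJ)/def2-SVP. Along the breaking bond, the calculation has O4-C6 at 1.87 Å at the transition state of the chair E-alkene path, and O4-C6 is further along than C2-C9 at the transition state of the chair E-alkene path. The next path has O4-C6 at 1.89 Å at the transition state of the boat Z-alkene path, and at the transition state of the boat Z-alkene path, C2-C9 is less advanced than O4-C6. Then comes O4-C6 at 1.88 Å at the transition state of the boat E-alkene path, and at the transition state of the boat E-alkene path, O4-C6 is further along than C2-C9. The remaining path has O4-C6 at 1.87 Å at the transition state of the chair Z-alkene path, and at the transition state of the chair Z-alkene path, O4-C6 is further along than C2-C9. The transition state is early in all four paths.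

Setting the two E-alkene paths side by side, the barrier in electronic energy above the reactant at its lowest located minimum at ωB97M-V/def2-TZVP//B3LYP-D3(BJ)/def2-SVP in the gas phase of the boat E-alkene path lies 2.0 kcal/mol above that of the chair E-alkene path. The chair E-alkene path is favoured over the boat E-alkene path, of the paths computed. Across the alkene geometry, with both rings in the chair shape, the barrier in electronic energy above the reactant at its lowest located minimum at ωB97M-V/def2-TZVP//B3LYP-D3(BJ)/def2-SVP in the gas phase of the chair E-alkene path lies 3.5 kcal/mol below that of the chair Z-alkene path.

What about the forming bond in the four transition states? In rising order of the length of C2-C9 at the transition state: the chair Z-alkene path, 2.61 Å, and the boat Z-alkene path, 2.64 Å, and the chair E-alkene path, 2.64 Å, about the same; the boat E-alkene path, 2.78 Å.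

For comparison, the calculation also has a barrier on the chair E-alkene path of 17.7 kcal/mol in electronic energy above the reactant at its lowest located minimum at B3LYP-D3(BJ)/def2-SVP in the gas phase. Beside it stands a barrier on the boat E-alkene path of 18.8 kcal/mol in electronic energy above the reactant at its lowest located minimum at B3LYP-D3(BJ)/def2-SVP in the gas phase.

Now the products. In rising order of the reaction energy in electronic energy between the reactant and the product, each at its lowest located minimum at ωB97M-V/def2-TZVP//B3LYP-D3(BJ)/def2-SVP in the gas phase: the boat E-alkene path, -38.1 kcal/mol, and the chair E-alkene path, -38.1 kcal/mol, about the same; the boat Z-alkene path, -36.3 kcal/mol, and the chair Z-alkene path, -36.3 kcal/mol, about the same. Does the reaction energy go along with the barrier here?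

Among the four paths, in every pair that differs in both, the lower barrier in electronic energy above the reactant at its lowest located minimum at ωB97M-V/def2-TZVP//B3LYP-D3(BJ)/def2-SVP in the gas phase goes with the lower reaction energy between the reactant and the product, each at its lowest located minimum; in two further pairs the barrier differs though the reaction energy does not.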